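`CCOC(=O)/[CH:7]=[S+:2]/[O-:1].C[C:9]#[C:3]Br`

The ring in which the bonds change has five atoms at the saddle point, namely C7, S2, O1, C9 and C3, and the reaction as drawn is `CCOC(=O)/[CH:7]=[S+:2]/[O-:1].C[C:9]#[C:3]Br>>CCOC(=O)[C@H:7]1[S:2][O:1][C:9](C)=[C:3]1Br`. As drawn, from left to right, this step is a 1,3-dipolar cycloaddition of a sulfine (a thiocarbonyl oxide) to an alkyne. This sulfine has two forms, and this step starts from the one with the larger group on carbon across from the oxygen; its barrier and reaction energy count from that form alone.

In the sulfine `CCOC(=O)/[CH:7]=[S+:2]/[O-:1]`, C7 carries the ester group and one hydrogen and stands in a double bond to S2. S2 bears the positive formal charge, and O1, bonded to S2, bears the negative one. In the alkyne `C[C:9]#[C:3]Br`, C3 carries the bromine atom and C9 carries the methyl group. Two bonds form: C7-C3 joins the ester-bearing carbon to the bromine-bearing carbon, and O1-C9 joins the oxygen to the methyl-bearing carbon. C7-S2 drops to a single bond. The product `CCOC(=O)[C@H:7]1[S:2][O:1][C:9](C)=[C:3]1Br` has a double bond between C3 and C9 and carries no formal charges. At the saddle point the non-reacting carbonyl group on C7 is s-trans, with its oxygen on the side of its bond to C7 away from the double bond C7-S2. The saddle point and the minima on both sides were optimised at B3LYP-D3(BJ)/def2-SVP, and each other level named here is a single point on those geometries. How high is the barrier to these bond changes, and how far does the number differ from level to level? What does the dispersion term do to it, what does a change of basis set do, and what does a change of functional do on top of that?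

Unless something else is named, an energy here is an electronic energy at B3LYP-D3(BJ)/def2-SVP in the gas phase and a barrier is counted from the separated molecules. The dispersion term comes first. At B3LYP-D3(BJ)/def2-SVP, in electronic energy, the D3(BJ) dispersion term lowers the barrier, counted from the separated molecules, by 9.1 kcal/mol. The basis set is the next thing to change, with functional and dispersion term left as they are. Going from B3LYP-D3(BJ)/def2-SVP to B3LYP-D3(BJ)/def2-TZVP//B3LYP-D3(BJ)/def2-SVP, in electronic energy in the gas phase, raises the barrier, counted from the separated molecules, by 7.1 kcal/mol. The remaining level keeps that basis set and has a functional of its own. Going from B3LYP-D3(BJ)/def2-SVP to ωB97M-V/def2-TZVP//B3LYP-D3(BJ)/def2-SVP, in electronic energy in the gas phase, raises the barrier, counted from the separated molecules, by 10.5 kcal/mol.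

Now the barriers themselves, in the same order of levels. For the step as drawn, the calculation arrives at a barrier that comes to 10.9 kcal/mol in electronic energy above the separated molecules at B3LYP-D3(BJ)/def2-SVP in the gas phase. With the dispersion term taken out of the energy, the step has a barrier that comes to 20.0 kcal/mol in electronic energy above the separated molecules at B3LYP/def2-SVP//B3LYP-D3(BJ)/def2-SVP in the gas phase. The change of basis set gives a barrier that comes to 18.0 kcal/mol in electronic energy above the separated molecules at B3LYP-D3(BJ)/def2-TZVP//B3LYP-D3(BJ)/def2-SVP in the gas phase. The change of functional, finally, gives a barrier that comes to 21.4 kcal/mol in electronic energy above the separated molecules at ωB97M-V/def2-TZVP//B3LYP-D3(BJ)/def2-SVP in the gas phase.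

What of the reaction energy, from the sulfine and the alkyne to the product? The level of the geometry gives a reaction energy of -68.4 kcal/mol in electronic energy between the separate, relaxed molecules of the two sides at B3LYP-D3(BJ)/def2-SVP in the gas phase. With the dispersion term taken out, the step has a reaction energy of -59.6 kcal/mol in electronic energy between the separate, relaxed molecules of the two sides at B3LYP/def2-SVP//B3LYP-D3(BJ)/def2-SVP in the gas phase. The change of basis set gives a reaction energy of -51.0 kcal/mol in electronic energy between the separate, relaxed molecules of the two sides at B3LYP-D3(BJ)/def2-TZVP//B3LYP-D3(BJ)/def2-SVP in the gas phase. The change of functional gives a reaction energy of -58.3 kcal/mol in electronic energy between the separate, relaxed molecules of the two sides at ωB97M-V/def2-TZVP//B3LYP-D3(BJ)/def2-SVP in the gas phase.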